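Look at `C/[C:3](O)=[C:8](\C)[C:4](N)=[O:6]` as drawn, and start at its carbon-carbon double bond. C3 carries a hydroxyl group and a methyl group. C8 carries a methyl group and is joined to C4, and C4 carries an amino group and the double bond to O6. So you have the double bond C3-C8 right next to a carbon-oxygen double bond. The partner is the hydrogen molecule `[H][H]`. Where do its two atoms go? Compare the product `C/[C:8](=[C:4](\N)[OH:6])[CH:3](C)O`: Ha ends up on C3 and Hb on O6. Two bonds form, C3-Ha and O6-Hb, and one breaks, Hb-Ha. C3-C8 drops to a single bond, C4-C8 rises to a double bond, and C4-O6 drops to a single bond. At the saddle point the reacting atoms form a ring of six atoms: C3, C8, C4, O6, Hb and Ha.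

The saddle point and the minima on both sides were optimised at B3LYP-D3(BJ)/def2-SVP. The energies at M06-2X/def2-TZVP and ωB97M-V/def2-TZVP are single points on those structures. So what does a change of level do to the barrier of this step, and how high is that barrier at each level? The level is B3LYP-D3(BJ)/def2-SVP in the gas phase and the energies are given in electronic energy, unless something else is named; a barrier is counted from the separated molecules.

Take the shifts one level at a time, as you see them for this saddle point. Going from B3LYP-D3(BJ)/def2-SVP to M06-2X/def2-TZVP//B3LYP-D3(BJ)/def2-SVP, in electronic energy in the gas phase, raises the barrier, counted from the separated molecules, by 2.8 kcal/mol. For the second single-point level, going from B3LYP-D3(BJ)/def2-SVP to ωB97M-V/def2-TZVP//B3LYP-D3(BJ)/def2-SVP, in electronic energy in the gas phase, raises the barrier, counted from the separated molecules, by 2.0 kcal/mol.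

And the barriers themselves? In the calculation, keeping the structures of the saddle point and of the minima on both sides as B3LYP-D3(BJ)/def2-SVP gave them, the barrier in electronic energy above the separated molecules in the gas phase is 52.5 kcal/mol at B3LYP-D3(BJ)/def2-SVP, 55.3 kcal/mol at M06-2X/def2-TZVP and 54.5 kcal/mol at ωB97M-V/def2-TZVP.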